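Student: How close can someone get to the barrier and the transition-state geometry of this rearrangement from the drawn structures alone?

Tutor: Begin with what the forecaster could see, and what was hidden. It saw the reactant `CCC(=O)[C:1]([N:6](C)[CH2:5][CH:4]=[CH2:2])=[CH2:7]` and the product `CCC(=O)/[C:1](=[N:6]\C)[CH2:7][CH2:2][CH:4]=[CH2:5]`, the list of bonds that change, and the level and medium that would be used. It saw no energy, no length and no bond order from the calculation.

The drawings themselves say a good deal. N6 carries a methyl group and an allyl chain that runs C5, C4, C2. N6 is also bonded to C1, and C1 bears the propanoyl group and the methylene end C7. In the product C7-C2 is a new bond, while N6-C5 is lost. C1-N6 rises to a double bond, and so does C5-C4. C7-C1 drops to a single bond, and C4-C2 does the same. The six reacting atoms form a ring at the transition state, and the path studied is the chair.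

Now the forecaster's reasoning. The forecaster reasoned that the acyl group on C1 conjugates with the enamine and the nitrogen lone pair, but was mistaken about the lone pair, which is only cross-conjugated with that group and cannot delocalise into the carbonyl. It thought that this supposed delocalisation stabilises the reactant, and that its disappearance on the way to the imine should raise the barrier somewhat above that of a plain enamine. The forecaster argued that C7 is a good nucleophile, so that bond formation should keep pace with bond cleavage. It expected the two events to be roughly balanced, and it expected the breaking bond to be the shorter of the two at the saddle point. The forecaster judged the step to be exothermic, which it thought would push the transition state toward the reactant side without moving it out of the middle. Its guess for the position was therefore central.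

We can turn to the optimised saddle point and start with the new bond. The geometry there has C7-C2 at 2.12 Å at the transition state. On that distance, the forecast of 2.20 Å for C7-C2 was 0.08 Å too long, which counts as a hit. The bond to nitrogen starts out with N6-C5 at 1.47 Å at the reactant end of the path, and the saddle point shows N6-C5 at 1.95 Å at the transition state. The forecast of 1.98 Å for N6-C5 was 0.03 Å too long, which counts as a hit.

Lengths are one gauge of how far a bond has come, and bond orders are another. A word on terms: by bond order is meant the Wiberg bond order in the IAO basis, by charge the IAO charge, at B3LYP-D3(BJ)/def2-SVP. The ring at the saddle point carries a C7-C2 bond order of 0.44 at the transition state and an N6-C5 bond order of 0.50. Expressed as progress, C7-C2 stands at 45% of its change in bond order, and N6-C5 stands at 49% of its change in bond order. The four bonds that only change order can be read the same way, and the calculation finds a C1-N6 bond order of 1.39, a C5-C4 bond order of 1.39 and a C7-C1 bond order of 1.39, along with a C4-C2 bond order of 1.47. As for the balance of the two main events, N6-C5 and C7-C2 are about equally far along at the transition state, and the structure has a synchronicity of 0.96 at the transition state. Where the saddle point lies along the path: the blind forecast that the transition state would be central holds: this is a central transition state.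

What remains is the height of the climb. The convention comes before any energy: barriers are counted from the minimum at the reactant end of the path; unless something else is named they are given in electronic energy, in the gas phase, at ωB97M-V/def2-TZVP//B3LYP-D3(BJ)/def2-SVP. The two ends of the path are linked by a reaction energy in electronic energy between the minima at the two ends of the path at ωB97M-V/def2-TZVP//B3LYP-D3(BJ)/def2-SVP in the gas phase that comes to -4.7 kcal/mol. Across the methods tried, the barrier in electronic energy above the minimum at the reactant end of the path in the gas phase, always with the saddle point and the minima on both sides as optimised at B3LYP-D3(BJ)/def2-SVP, comes to 36.1 kcal/mol at B3LYP-D3(BJ)/def2-SVP, 32.9 kcal/mol at B3LYP-D3(BJ)/6-31G(d), 37.8 kcal/mol at PBE0-D3(BJ)/def2-SVP, 39.4 kcal/mol at ωB97X-D/6-311+G(d,p) and 39.5 kcal/mol at ωB97M-V/def2-TZVP. For the barrier itself, the blind forecast of 26.0 kcal/mol for the barrier in electronic energy above the minimum at the reactant end of the path at ωB97M-V/def2-TZVP//B3LYP-D3(BJ)/def2-SVP in the gas phase was 13.5 kcal/mol too low.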